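`CC[CH:1]=[C:8]=O.ClC=[C:4]=[O:9]`

Two new bonds have to be made in this step, C1-C4 and C8-O9, while C1-C8 drops to a single bond and C4-O9 drops to a single bond; nothing breaks completely, and every atom of the two reactants stays in the product. The overall change is `CC[CH:1]=[C:8]=O.ClC=[C:4]=[O:9]>>CC[C@H:1]1[C:8](=O)[O:9]/[C:4]1=C/Cl`. One partner is ethylketene, `CC[CH:1]=[C:8]=O`: C1 carries one hydrogen and the ethyl group and is doubly bonded to C8, and C8 is doubly bonded in turn to its unlabelled oxygen. The other partner is chloroketene, `ClC=[C:4]=[O:9]`: C4 is doubly bonded to O9 on one side and, on the other, to an unlabelled carbon that carries one hydrogen and the chlorine atom. The ethyl group sits directly on the reacting carbon C1, whereas the chlorine sits on the neighbour of the reacting carbon C4. The product is `CC[C@H:1]1[C:8](=O)[O:9]/[C:4]1=C/Cl`. It is a lactone built on a four-membered ring of three carbons and one oxygen. Going round that ring, the atoms are C1, C8, O9 and C4, and C4 is joined back to C1. C1 is now a saturated ring carbon; it keeps its hydrogen and the ethyl group and is drawn as a stereocentre. C8 keeps its unlabelled oxygen, which is the carbonyl oxygen of the lactone. O9, which came from chloroketene, is the ring oxygen. C4 keeps its double bond to the chlorine-bearing carbon, and that double bond now lies outside the ring, drawn with a defined configuration. The chlorine and its hydrogen therefore end up on this exocyclic alkene carbon. The ring atoms C1 and C8 come from ethylketene, and C4 and O9 from chloroketene. 47 reactions that we have computed ourselves make up a card of this reaction's class: each, as drawn, a [2+2] cycloaddition of two ketenes to a 4-alkylidene beta-lactone (the diketene type), each with a path that joins its two ends; all of them pair two ketenes with at most one group each, and have a halogen as their varied group. Energies are electronic energies at ωB97M-V/def2-TZVP//B3LYP-D3(BJ)/def2-SVP in the gas phase; a barrier counts from the separated molecules. The card's barriers have a median of 13.7 kcal/mol; eight of ten lie between 9.3 kcal/mol and 18.6 kcal/mol. With each member left out in turn, the median of the others misses its barrier by 2.9 kcal/mol on the mean and comes within two kcal/mol for 40% of them. For this reaction the estimate, the median of the other members, is 13.7 kcal/mol. Its calculated barrier is 13.7 kcal/mol. This barrier lies inside the span in which eight of ten of the card's barriers lie. The estimate came out exactly right, to the tenth; the card's mean error is 2.9 kcal/mol. At the saddle point, C1-C4: between 1.64 Å and 1.92 Å in eight of ten of the card's reactions, 1.79 Å by the card's estimate, 1.73 Å in the calculation; C8-O9: between 2.35 Å and 2.60 Å in eight of ten of the card's reactions, 2.44 Å by the card's estimate, 2.47 Å in the calculation. As judged by how far its bonds have changed, the saddle point is early.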